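Which groups flank the reacting atoms in `[H]/[O+:2]=[C-:7]\[CH:1]1C(O)=CC[C:9]1=O>>O=[C:9]1CC=C(O)[CH:1]=[C:7]1[OH:2]`? C1 bears one hydrogen and stands between the ketone carbon C9 and an enol carbon, and C7 hangs from C1 with O2 and its hydrogen beyond it.

The steps of one class all share one pattern of changing bonds between the same elements; in this step a carbon-carbon bond forms, a carbon-carbon bond breaks, a carbon-carbon single bond becomes a double bond and a carbon-oxygen double bond becomes a single bond; the members are steps that start from one molecule, taken from a public data set and computed anew.

Of a structure only the changing bonds, and which of them have an atom in common, decide on membership; 10 non-hydrogen atoms is the largest member's size.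

What, then, is the reactant? You are looking at a five-membered ring of carbon atoms: C1, the enol carbon with its hydroxyl group, a ring carbon with one hydrogen that shares the double bond with the enol carbon, a methylene carbon, and C9. Outside that ring, C7 is drawn with a formal negative charge and a double bond to O2, and O2 carries a formal positive charge. Which bonds change? C9-C1 breaks and C7-C9 forms. C7-O2 drops to a single bond, and C7-C1 rises to a double bond. And the product? It is a six-membered ring, with C7 now set between C1 and C9. In that ring, C7 bears the hydroxyl group of O2 and no formal charge, C1 bears its hydrogen and the new double bond to C7, and the ketone carbon C9 is bonded to C7.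

Electronic energies in the gas phase, barriers from the minimum at the reactant end of the path; both levels on geometries from B3LYP-D3(BJ)/def2-SVP.

The barrier of this step: 17.1 kcal/mol at B3LYP/def2-SVP; 17.7 kcal/mol at B3LYP-D3(BJ)/def2-SVP; the move, +0.6 kcal/mol.

Among the 62 steps of its class computed alike the median move is +0.1 kcal/mol; between -0.1 kcal/mol and +0.5 kcal/mol lie eight of ten: this step lies over the upper end of that span.

In the median the class hardly moves, by +0.1 kcal/mol: what matters is the allowance; what carries over to a next step computed alike is the barrier at B3LYP/def2-SVP plus the class's median, with an allowance of 0.4 kcal/mol, as an estimate of the barrier at B3LYP-D3(BJ)/def2-SVP: eight of ten or more of the counted steps lay inside.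

For this step the sum of 17.1 kcal/mol and the median is 17.2 kcal/mol; the barrier at B3LYP-D3(BJ)/def2-SVP is 17.7 kcal/mol, 0.5 kcal/mol away, outside the allowance; without the median the distance is 0.6 kcal/mol.

This step is one of the 62 steps counted.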